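What happens in the step `C=[C:5]([N:9]=[C:7]=O)[CH2:1]N>>C=[C:5]=[N:9][C:7](=O)[CH2:1]N`, and how high is its barrier?

At the saddle point the bonds change in a ring of four reacting atoms: C1, C5, N9 and C7. This step is classed by the bonds that change in it: a carbon-carbon bond forms, a carbon-carbon bond breaks, a carbon-nitrogen single bond becomes a double bond and a carbon-nitrogen double bond becomes a single bond; the other members are steps that start from one molecule, taken from two public data sets and computed anew, that share this pattern. Membership goes by the changing bonds and by which of them share an atom, not by what else the molecule bears; the largest member has 10 non-hydrogen atoms.

Take the reactant atom by atom. C5 is an alkene carbon: it carries a terminal methylene through a double bond, and it has two single bonds, one to C1 and one to N9. C1 is a methylene carbon that bears an amino group, and its other heavy neighbour is C5. N9 belongs to an isocyanate group, where it is double-bonded to C7, and C7 is in turn double-bonded to oxygen.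

Between these atoms, C1-C5 breaks and C1-C7 forms. In the same step, C5-N9 rises to a double bond and N9-C7 drops to a single bond. The product `C=[C:5]=[N:9][C:7](=O)[CH2:1]N` has a new carbon-carbon link at the carbonyl group: C7 now bears its oxygen, N9 and C1. C5 bears the methylene and N9, through two double bonds in a row, and N9 stands between C5 and C7.

In this class one molecule passes through the saddle point; its barriers here are measured from the minimum at the reactant end of the path, at B3LYP-D3(BJ)/def2-SVP, on that level's own geometries and harmonic frequencies, the gas ideal at 1 atm, 298.15 K. From electronic to Gibbs free energy a barrier adds three changes: zero-point energy, thermal enthalpy, and entropy times minus the temperature. -3.3 kcal/mol: that is the correction of this step, whose barrier is 93.8 kcal/mol in electronic energy and 90.5 kcal/mol in free energy. Taken alone the entropy term amounts to -0.1 kcal/mol; with one molecule, translation is kept and rotation nearly so, and what changes is vibration. Among 139 steps of this class the correction runs from -4.0 kcal/mol to -0.6 kcal/mol in four cases of five, with -2.2 kcal/mol as its median; the step told here lies inside that range. The rule to carry over: electronic barrier less 2.2 kcal/mol gives the barrier in free energy, within 1.8 kcal/mol for at least four in five counted steps. Here: 93.8 kcal/mol less 2.2 kcal/mol leaves 91.6 kcal/mol, against 90.5 kcal/mol computed: 1.1 kcal/mol apart, inside the margin.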